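In `c1csc([C:2]#[N+:7][O-:1])c1.COC(=O)[C:6]#[C:8]C(F)(F)F>>COC(=O)[c:6]1[c:2](-c2cccs2)[n:7][o:1][c:8]1C(F)(F)F`, C2-C6 forms between the carbon of the nitrile oxide and C6, and O1-C8 forms between its oxygen and C8. C2-N7 and C6-C8 are drawn as triple bonds on the left and as ring bonds on the right. Every pair of atoms bonded on the left stays bonded on the right. The product carries a five-membered ring in the sequence C2, N7, O1, C8, C6, closed back to C2. The thienyl group stays on C2, the ester group on C6 and the trifluoromethyl group on C8. The step drawn here, read from left to right, is a 1,3-dipolar cycloaddition of a nitrile oxide to an alkyne.

How high is the saddle point that connects the two ends of this step? From which point of the path is that height counted, and how far does the number move with the level of theory on one unchanged set of structures? Unless something else is named, barriers are counted from the separated molecules and given in electronic energy, in the gas phase, at ωB97M-V/def2-TZVP//B3LYP-D3(BJ)/def2-SVP. For the passage through the saddle point, the calculation finds a 6.4 kcal/mol barrier above the separated molecules, in electronic energy at ωB97M-V/def2-TZVP//B3LYP-D3(BJ)/def2-SVP in the gas phase.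

The separated molecules are one possible zero. The two partners also meet in a complex, a minimum at the reactant end of the path, and that minimum is a starting point of its own. Counted from it, the same saddle point has a 13.2 kcal/mol barrier above the complex of the two partners, in electronic energy at ωB97M-V/def2-TZVP//B3LYP-D3(BJ)/def2-SVP in the gas phase. How far apart do the two zeros lie at the level that produced the geometries? Counted from the complex of the two partners the barrier in electronic energy at B3LYP-D3(BJ)/def2-SVP in the gas phase is 9.3 kcal/mol higher than counted from the separated molecules. The depth of the complex is no sharp number here: in a double-zeta basis close partners borrow each other's basis functions, and that lowers both the complex and the transition state by a few kcal/mol against the separated molecules.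

The next question concerns the level of theory. The structures stay fixed here, and only the evaluation of their energies is exchanged. One set of structures, the saddle point and the minima on both sides as optimised at B3LYP-D3(BJ)/def2-SVP, gives a barrier in electronic energy above the separated molecules in the gas phase of 3.0 kcal/mol at B3LYP-D3(BJ)/def2-SVP, 11.3 kcal/mol at B3LYP/6-31G(d), 9.8 kcal/mol at M06-2X/def2-TZVP, 5.8 kcal/mol at PBE0-D3(BJ)/def2-TZVP and 6.4 kcal/mol at ωB97M-V/def2-TZVP. Each of these values can also be read as a shift against the level of the geometries. In electronic energy in the gas phase, the change from B3LYP-D3(BJ)/def2-SVP to B3LYP/6-31G(d)//B3LYP-D3(BJ)/def2-SVP raises the barrier, counted from the separated molecules, by 8.3 kcal/mol. Next, in electronic energy in the gas phase, the change from B3LYP-D3(BJ)/def2-SVP to M06-2X/def2-TZVP//B3LYP-D3(BJ)/def2-SVP raises the barrier, counted from the separated molecules, by 6.8 kcal/mol. Finally, in electronic energy in the gas phase, the change from B3LYP-D3(BJ)/def2-SVP to PBE0-D3(BJ)/def2-TZVP//B3LYP-D3(BJ)/def2-SVP raises the barrier, counted from the separated molecules, by 2.8 kcal/mol.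

Where does the step lead? The step shows a -79.9 kcal/mol reaction energy between the minima at the two ends of the path, in electronic energy at ωB97M-V/def2-TZVP//B3LYP-D3(BJ)/def2-SVP in the gas phase. The path has a -72.9 kcal/mol reaction energy between the minima at the two ends of the path, in electronic energy at B3LYP-D3(BJ)/def2-SVP in the gas phase.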